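What can be read off the drawing before any energy is asked for? The reactant `CCOC(=O)[C@H:8]([CH:2]=[CH2:1])[O:4][C:9]#[N:3]` carries three groups on C8: an ethyl ester group, a vinyl group made of C2 and C1, and the oxygen O4 of a cyanate group, which runs on through C9 to the terminal nitrogen N3. The product `CCOC(=O)/[CH:8]=[CH:2]\[CH2:1][N:3]=[C:9]=[O:4]` has the nitrogen end of that unit on C1, and C8 is now part of a double bond next to the ester group. So N3-C1 forms and O4-C8 breaks. C8-C2 and O4-C9 rise to double bonds, C2-C1 drops to a single bond, and C9-N3 drops from a triple to a double bond. The reacting atoms C8, O4, C9, N3, C1 and C2 make a ring of six atoms at the transition state, with the ester carbonyl group in the s-cis shape relative to the forming C8-C2 double bond.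

What would one expect from this alone? The forecaster reasoned that the change of a cyanate into an isocyanate should release much energy, and that conjugation of the new double bond with the ester group should add to the driving force. It reasoned that so much driving force should place the transition state early and keep the climb below that of an all-carbon shift of the same kind. The forecaster thought that the s-cis shape would add something to the cost. The forecaster argued that the bond to the leaving oxygen should loosen while the nitrogen would still be distant from its carbon. The forecaster pictured all of this as a single passage through the ring, so that the path would run in one stage.

Before any of this can be checked, two conventions have to be known. On energies, what follows is electronic energy at B3LYP-D3(BJ)/def2-SVP in the gas phase wherever nothing else is named, with each barrier counted from the minimum at the reactant end of the path. On bonds, by bond order is meant the Wiberg bond order in the IAO basis.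

Where do the two bonds of the ring stand on the reactant side of the summit? The things to look at are the distance from O4 to C8 and the gap between N3 and C1: at 25% of the stretch of the path in which the bonds change the electronic energy at B3LYP-D3(BJ)/def2-SVP in the gas phase is 11.7 kcal/mol above the minimum at the reactant end of the path, with N3-C1 at 2.62 Å (bond order 0.10), O4-C8 at 1.86 Å (0.49).

Which of the two bonds moves when? Concerning the sequence, the blind forecast that O4-C8 would change before N3-C1 along the path holds: along the path O4-C8 changes before N3-C1. Is there any pause on the way? The forecast that the path would run in one stage holds: along the path the bonds change in one stage.

How high is the summit? The path's top corresponds to a barrier of 12.2 kcal/mol in electronic energy above the minimum at the reactant end of the path at B3LYP-D3(BJ)/def2-SVP in the gas phase. A single-point energy on the same geometries yields a barrier of 17.6 kcal/mol in electronic energy above the minimum at the reactant end of the path at ωB97M-V/def2-TZVP//B3LYP-D3(BJ)/def2-SVP in the gas phase. Set against the height of the path itself, the blind forecast of 22.0 kcal/mol for the barrier in electronic energy above the minimum at the reactant end of the path at B3LYP-D3(BJ)/def2-SVP in the gas phase was 9.8 kcal/mol too high.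

Where along the bond changes does that summit sit? The blind forecast that the transition state would be early holds: judged by how far the bond changes have come, the transition state is early.

What remains to be asked is how the ring looks at the product end, where the nitrogen and C1 and the parted oxygen and C8 are again the pairs to watch: at 98% of the stretch of the path in which the bonds change the electronic energy at B3LYP-D3(BJ)/def2-SVP in the gas phase is 22.2 kcal/mol below the minimum at the reactant end of the path, with N3-C1 at 1.53 Å (bond order 0.88), O4-C8 at 2.68 Å (0.01).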